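Study note, for later. The forecaster could see the two structures, the bonds that change, the level and the medium, and it could see no number from the calculation: no energy, no length, no bond order.

The step as drawn: `CO[C:6](=O)[C@@:8]1(C)[CH:9]=[CH:2][C:3](c2ccc(F)cc2)=[CH:4]1>>CO[C:6](=O)[C@@H:9]1[C:8](C)=[CH:4][C:3](c2ccc(F)cc2)=[CH:2]1`.

As drawn, from left to right, this step is a [1,5]-sigmatropic shift of an acyl group around a cyclopentadiene ring.

Read the left side of the drawing. The ring has five carbons: C8, C9, C2, C3 and C4. C8 is the saturated one, and it carries the methyl group and the ester group, whose carbonyl carbon is C6. C9 is the ring neighbour of C8 and carries one hydrogen. C3 carries the fluorophenyl group. On the right side the ester group sits on C9, which still has its hydrogen, and the methyl group stays on C8. So C6-C9 forms and C6-C8 breaks. In the ring, C8-C4 rises to a double bond, C2-C3 rises to a double bond, C9-C2 drops to a single bond and C3-C4 drops to a single bond.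

The forecaster reasoned that the carbonyl pi system of the ester group could overlap with the ring during transit. That overlap should bring the barrier below what a simple alkyl group would need, but it would stay above a hydrogen shift. The forecaster inferred one figure for the barrier from this.

The forecaster pictured C6 bridging two adjacent ring carbons. Each partial bond would be stretched past a normal single bond, and the forecaster guessed a separate length for each.

The product should lie below the reactant, with the ester group off the quaternary carbon and the methyl group on an alkene. That should pull the transition state toward the reactant side. The forecaster judged that a shift over one bond of a five-membered ring is nearly symmetric, and it concluded that the transition state would be central.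

Now to the calculation, taking the geometry of the saddle point before any energy. The optimised structure has a single imaginary frequency of 620i cm-1, and of the stretching of the two forming and breaking bonds in the imaginary mode, C6-C9 makes up 51%.

For the bond being broken, the calculation has C6-C8 at 1.53 Å at the reactant end of the path, then C6-C8 at 1.91 Å at the transition state. The forecast of 2.15 Å for C6-C8 was 0.24 Å too long.

The bond being made comes out with C6-C9 at 1.52 Å at the product end of the path, next to C6-C9 at 1.90 Å at the transition state. The forecast of 2.22 Å for C6-C9 was 0.32 Å too long. Set side by side, C6-C9 at the transition state, 1.90 Å, and C6-C8, 1.91 Å, are about the same.

A note on terms for what comes next: by bond order is meant the Wiberg bond order in the IAO basis, by charge the IAO charge, at B3LYP-D3(BJ)/def2-SVP. The two partial bonds show a C6-C8 bond order of 0.42 at the transition state and a C6-C9 bond order of 0.42. Around the ring stand a C8-C4 bond order of 1.33 and a C2-C3 bond order of 1.37. Alongside them come a C9-C2 bond order of 1.37 and a C3-C4 bond order of 1.40.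

On to the atoms. The carbon in transit shows C6 with a charge of 0.52 e at the reactant end of the path, next to C6 with a charge of 0.51 e at the transition state. The ring carbon it leaves shows C8 with a charge of -0.01 e at the reactant end of the path, next to C8 with a charge of 0.02 e at the transition state. The ring carbon it reaches shows C9 with a charge of -0.14 e at the reactant end of the path, next to C9 with a charge of -0.15 e at the transition state.

How far have the two bonds come? C6-C9 stands at 44% of its change in bond order, and C6-C8 stands at 55% of its change in bond order. On average the two forming and breaking bonds stand at 50% of their change in bond order. The blind forecast that the transition state would be central holds: this is a central transition state. Along the path the bonds change in one stage.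

That leaves the energy. Energies are given in electronic energy at ωB97M-V/def2-TZVP//B3LYP-D3(BJ)/def2-SVP in the gas phase, unless something else is named, and a barrier is counted from the minimum at the reactant end of the path. The step as a whole comes with a -2.7 kcal/mol reaction energy in electronic energy between the minima at the two ends of the path at ωB97M-V/def2-TZVP//B3LYP-D3(BJ)/def2-SVP in the gas phase. Getting over the saddle point takes a 30.8 kcal/mol barrier in electronic energy above the minimum at the reactant end of the path at ωB97M-V/def2-TZVP//B3LYP-D3(BJ)/def2-SVP in the gas phase. The blind forecast of 28.0 kcal/mol for the barrier in electronic energy above the minimum at the reactant end of the path at ωB97M-V/def2-TZVP//B3LYP-D3(BJ)/def2-SVP in the gas phase was 2.8 kcal/mol too low.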